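A four-membered ring stands on the board, `O=[C:2]1[CH2:9][C@@H:5](Cl)[CH2:1]1`, and we start by walking round it. C2 carries the carbonyl oxygen. Its two neighbours in the ring, C9 and C1, are methylene groups. C5, across the ring from C2, bears the chlorine and one hydrogen. On the right of the arrow we draw `[CH2:9]=[C:2]=O` and `[CH2:1]=[CH:5]Cl`. Getting there takes two cuts: C9-C5 breaks and C1-C2 breaks. Each of the two remaining ring bonds stays within one fragment: C9-C2 rises to a double bond, and C5-C1 rises to a double bond. The carbonyl group leaves with one methylene group, and the carbon bearing the chlorine leaves with the other.

As drawn, from left to right, this step is a [2+2] cycloreversion of a cyclobutanone to a ketene and an alkene.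

The saddle point and the minima on both sides were optimised at B3LYP-D3(BJ)/def2-SVP in gas phase, and each further level on our board is a single point on those structures. Three questions go up. How high is the barrier at the geometry's own level? What do the other levels give for this same saddle point? And how far does each of them stand from the geometry's own number? We leave the answers blank for now. Barriers are counted from the reactant at its lowest located minimum; unless something else is named they are given in electronic energy, in the gas phase, at B3LYP-D3(BJ)/def2-SVP.

We fill the column one level at a time. The geometry's own level opens it with a 51.4 kcal/mol barrier in electronic energy above the reactant at its lowest located minimum at B3LYP-D3(BJ)/def2-SVP in the gas phase. The next line carries a 52.1 kcal/mol barrier in electronic energy above the reactant at its lowest located minimum at B3LYP/def2-SVP//B3LYP-D3(BJ)/def2-SVP in the gas phase. Under that the calculation has a 57.2 kcal/mol barrier in electronic energy above the reactant at its lowest located minimum at PBE0-D3(BJ)/def2-SVP//B3LYP-D3(BJ)/def2-SVP in the gas phase. Its partner with the other basis set comes to a 53.6 kcal/mol barrier in electronic energy above the reactant at its lowest located minimum at PBE0-D3(BJ)/def2-TZVP//B3LYP-D3(BJ)/def2-SVP in the gas phase. The last line holds a 55.5 kcal/mol barrier in electronic energy above the reactant at its lowest located minimum at M06-2X/def2-TZVP//B3LYP-D3(BJ)/def2-SVP in the gas phase.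

Now a second column, for the far side of the step, with the levels in the same sequence. The geometry's own level has a reaction energy of 27.1 kcal/mol in electronic energy between the separate, relaxed molecules of the two sides at B3LYP-D3(BJ)/def2-SVP in the gas phase. Beneath it stands a reaction energy of 22.9 kcal/mol in electronic energy between the separate, relaxed molecules of the two sides at B3LYP/def2-SVP//B3LYP-D3(BJ)/def2-SVP in the gas phase. The third line carries a reaction energy of 35.6 kcal/mol in electronic energy between the separate, relaxed molecules of the two sides at PBE0-D3(BJ)/def2-SVP//B3LYP-D3(BJ)/def2-SVP in the gas phase. Its partner with the other basis set has a reaction energy of 30.7 kcal/mol in electronic energy between the separate, relaxed molecules of the two sides at PBE0-D3(BJ)/def2-TZVP//B3LYP-D3(BJ)/def2-SVP in the gas phase. The column closes with a reaction energy of 24.5 kcal/mol in electronic energy between the separate, relaxed molecules of the two sides at M06-2X/def2-TZVP//B3LYP-D3(BJ)/def2-SVP in the gas phase.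

Back to the barriers and to our third question. The dispersion term gets a line of its own. At B3LYP-D3(BJ)/def2-SVP, in electronic energy, the D3(BJ) dispersion term moves the barrier, counted from the reactant at its lowest located minimum, by 0.7 kcal/mol, which counts as about the same. Then come the differences, in the sequence we used for the barriers. For the third line of the column, in electronic energy in the gas phase, the change from B3LYP-D3(BJ)/def2-SVP to PBE0-D3(BJ)/def2-SVP//B3LYP-D3(BJ)/def2-SVP raises the barrier, counted from the reactant at its lowest located minimum, by 5.8 kcal/mol. With the other basis set, in electronic energy in the gas phase, the change from B3LYP-D3(BJ)/def2-SVP to PBE0-D3(BJ)/def2-TZVP//B3LYP-D3(BJ)/def2-SVP raises the barrier, counted from the reactant at its lowest located minimum, by 2.2 kcal/mol. For the last level on the board, in electronic energy in the gas phase, the change from B3LYP-D3(BJ)/def2-SVP to M06-2X/def2-TZVP//B3LYP-D3(BJ)/def2-SVP raises the barrier, counted from the reactant at its lowest located minimum, by 4.1 kcal/mol.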